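What separates the chair path from the boat path of this ether's rearrangement, and how high is each barrier?

Good question, and we can begin with the drawing alone. Here is the reactant with its reacting atoms labelled: `C/[CH:7]=[CH:1]/[CH2:4][O:3]/[CH:5]=[CH:9]/CO`. Read it from the left. A methyl group sits on C7, and C7 is joined by a double bond to C1. C1 is joined to the methylene carbon C4, and C4 is bonded to the ether oxygen O3. On the other side of O3 comes C5, joined by a double bond to C9, and C9 carries a hydroxymethyl group. The chain C7, C1, C4, O3, C5, C9 thus has a substituent on each of its two ends. Both double bonds are drawn trans.

Now look at what must change. The two ends of the chain meet: the C9-C7 bond forms, and the O3-C4 bond breaks. Around them, C5-O3 rises to a double bond, C4-C1 rises to a double bond, C9-C5 drops to a single bond and C1-C7 drops to a single bond. Both paths make and break exactly these bonds, and at the transition state the reacting atoms form a ring of six atoms. The paths go by the shape of that ring: one is the boat, the other the chair.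

The products show the fork. The boat path leads to `[CH2:4]=[CH:1][C@H:7](C)[C@@H:9]([CH:5]=[O:3])CO`, and the chair path leads to `[CH2:4]=[CH:1][C@@H:7](C)[C@@H:9]([CH:5]=[O:3])CO`. These two have the same configuration at C9 and the opposite configuration at C7. In each, O3 now belongs to an aldehyde group at C5, and C4-C1 is the double bond of a vinyl group on C7.

Before any numbers, let us see what the structures alone might suggest. The forecaster reasoned that the six atoms would stagger neatly in the chair. It reasoned that the methyl on C7 and the hydroxymethyl on C9 would both take pseudo-equatorial positions there. The forecaster thought that the boat would bring C1 and C5 into eclipse, whatever the substituents. It judged that neither group would change that order. The forecaster expected that the chair transition state would lie below the boat transition state, and it guessed a single figure for the gap.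

Barriers are counted from the reactant at its lowest located minimum; unless something else is named they are given in electronic energy, in the gas phase, at ωB97M-V/def2-TZVP//B3LYP-D3(BJ)/def2-SVP. Concerning the two barriers, the blind forecast that the chair path would have the lower barrier holds: the barrier in electronic energy above the reactant at its lowest located minimum at ωB97M-V/def2-TZVP//B3LYP-D3(BJ)/def2-SVP in the gas phase on the chair path, 34.2 kcal/mol, is lower than that on the boat path, 38.8 kcal/mol. The blind forecast of 6.0 kcal/mol for the gap by which the chair path would lie below the other, both barriers taken in electronic energy above the reactant at its lowest located minimum at ωB97M-V/def2-TZVP//B3LYP-D3(BJ)/def2-SVP in the gas phase, came out 1.4 kcal/mol too large, which counts as a hit.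

Now let us walk each path to its transition state, and for that we need a way of saying how far a bond has changed. By bond order is meant the Wiberg bond order in the IAO basis, by charge the IAO charge, at B3LYP-D3(BJ)/def2-SVP. Take the boat path: at the boat transition state, O3-C4 is further along than C9-C7. Turning to the chair path, at the chair transition state, C9-C7 is less advanced than O3-C4. Where on the road from reactant to product do these saddle points stand? The transition state is central in both paths.

With both transition states in view, we can set the two paths against each other. The chair path is favoured over the boat path, of the paths computed, and the barrier in electronic energy above the reactant at its lowest located minimum at ωB97M-V/def2-TZVP//B3LYP-D3(BJ)/def2-SVP in the gas phase of the boat path lies 4.6 kcal/mol above that of the chair path.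

Next question: what differs between the two transition states? Start with the synchronicity. The synchronicity at the chair transition state, 0.68, is larger than that at the boat transition state, 0.60. Then come the progress of the C9-C7 and O3-C4 bonds and the charges on their four atoms. The two paths are about the same in the mean share of their change in bond order that the two forming and breaking bonds have made, the charge on C9, the charge on O3, the charge on C4 and the charge on C7, all at the transition state.

What about the far end of each path, the products? The reaction energy in electronic energy between the separate, relaxed molecules of the two sides at ωB97M-V/def2-TZVP//B3LYP-D3(BJ)/def2-SVP in the gas phase on the chair path, -16.7 kcal/mol, and that on the boat path, -16.5 kcal/mol, are about the same.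

Lastly, the level used for the geometries has barriers of its own for the same structures. Set this pair beside the gap above, and judge for yourself how it depends on the method. The barrier in electronic energy above the reactant at its lowest located minimum at B3LYP-D3(BJ)/def2-SVP in the gas phase on the chair path, 27.9 kcal/mol, is lower than that on the boat path, 30.7 kcal/mol.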